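How high is the barrier of the step `C[N:9](C)CC1CC1.C=C[CH2:4][Cl:7]>>C=C[CH2:4][N+:9](C)(C)CC1CC1.[Cl-:7]`, how long are the two changing bonds at its transition state, and where on the path does that transition state lie?

The forecaster could see the structures, the bonds that change, the level and the medium; it could see no number of the calculation. As drawn, from left to right, this step is a Menshutkin reaction (an amine with an alkyl halide). Partner A is `C[N:9](C)CC1CC1`, which bears N9, and partner B is `C=C[CH2:4][Cl:7]`, which bears C4 and Cl7. In partner A, N9 carries two methyl groups and a cyclopropylmethyl group. The cyclopropyl ring is joined to N9 through one methylene and appears unchanged in the product. C4 is the allylic carbon of partner B: it is a methylene between the vinyl group and Cl7, and the double bond of the vinyl group stays as drawn on both sides. Across the arrow N9-C4 forms and C4-Cl7 breaks. N9 ends with four carbon substituents and a formal positive charge, and Cl7 leaves as chloride. Only two bonds are marked as changing, one forming and one breaking, so the question comes down to these two.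

The forecaster reasoned that N9 would attack C4 from the back and push out Cl7 in a single concerted displacement. The forecaster judged that the cyclopropyl ring would stay clear of the lone pair on N9. The forecaster reasoned that the vinyl group should stabilise the partial positive charge developing at C4. It expected that conjugation to bring the barrier below that of a simple alkyl chloride. It judged chloride a good leaving group. The forecaster assumed that the polar continuum would stabilise the growing charge separation. The forecaster reasoned that this separation should be only partly developed at the transition state. The forecaster mistook N9 for a soft nucleophile, though an amine nitrogen is hard or at most borderline. The forecaster expected C4-Cl7 to be stretched there and N9-C4 to be still long. It concluded that both bonds should be changed to comparable degrees and that the transition state should be central.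

The calculation now takes these questions one at a time, beginning with the geometry. Its path begins with C4-Cl7 measuring 1.87 Å at the reactant end of the path and ends with N9-C4 measuring 1.53 Å at the product end of the path. Along the path the bonds change in one stage. The optimised structure of the saddle region has N9-C4 measuring 2.43 Å at the transition state. The forecast of 2.18 Å for N9-C4 came out 0.25 Å too short. For the bond to Cl7, the same structure has C4-Cl7 measuring 2.27 Å. The forecast of 2.32 Å for C4-Cl7 came out 0.05 Å too long, which counts as a hit. The atoms N9, C4 and Cl7 span an angle N9-C4-Cl7 of 162° at the transition state.

Next comes the distance each bond has travelled. By bond order is meant the Wiberg bond order in the IAO basis, by charge the IAO charge. The computed structure carries an N9-C4 bond order of 0.20 at the transition state and a C4-Cl7 bond order of 0.50. N9-C4 has made 21% of its change in bond order, and C4-Cl7 has made 45% of its change in bond order. The bonds have thus changed less evenly than the forecaster expected, with C4-Cl7 further along. The two forming and breaking bonds have made 33% of their change in bond order on average, with a synchronicity of 0.64 at the transition state. On the place of the saddle point along the path, the blind forecast that the transition state would be central does not hold: the saddle point is early.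

What remains is the energy of the step. What follows is electronic energy at B3LYP-D3(BJ)/ma-def2-SVP (with p functions on hydrogen) in a conductor-like polarizable continuum model of acetonitrile wherever nothing else is named, with each barrier counted from the separated molecules; the geometries were optimised in that medium too. Between the two ends of the step the calculation places a -27.1 kcal/mol reaction energy in electronic energy between the separate, relaxed molecules of the two sides at B3LYP-D3(BJ)/ma-def2-SVP (with p functions on hydrogen) in a conductor-like polarizable continuum model of acetonitrile. The cost of reaching the saddle point divides between the two partners, and the electronic distortion energy of partner A at B3LYP-D3(BJ)/ma-def2-SVP (with p functions on hydrogen) in a conductor-like polarizable continuum model of acetonitrile, 0.8 kcal/mol, is smaller than that of partner B, 11.8 kcal/mol. The remaining term is their interaction, and the 0.8 kcal/mol of electronic energy to distort partner A, the 11.8 kcal/mol of electronic energy to distort partner B and the electronic interaction energy of -9.9 kcal/mol between them add up to the barrier of 2.7 kcal/mol in electronic energy above the separated molecules at B3LYP-D3(BJ)/ma-def2-SVP (with p functions on hydrogen) in a conductor-like polarizable continuum model of acetonitrile. Set against that barrier, the blind forecast of 17.0 kcal/mol for the barrier in electronic energy above the separated molecules at B3LYP-D3(BJ)/ma-def2-SVP (with p functions on hydrogen) in a conductor-like polarizable continuum model of acetonitrile came out 14.3 kcal/mol too high. On the same geometries the more reliable ωB97M-V/def2-TZVP gives this step a barrier of 11.5 kcal/mol and a reaction energy of -19.0 kcal/mol.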